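`CCOC(=O)[C:6]1=[C:3](C)[CH2:2][N:1]=[N:5][CH2:9]1`

Take the ring as drawn and see what sits where. C6 carries the ester group, and C3, its partner across the carbon-carbon double bond, carries a methyl group. C2 stands next to C3 and C9 stands next to C6, and both are methylene carbons. C2 is bonded to N1, C9 is bonded to N5, and N1 and N5 are joined by a double bond. The ring has six members. You should notice at once that its two sides differ: one has the ester group close by, the other the methyl group. Written out with its labels, the step is `CCOC(=O)[C:6]1=[C:3](C)[CH2:2][N:1]=[N:5][CH2:9]1>>CCOC(=O)[C:6]([C:3](C)=[CH2:2])=[CH2:9].[N:1]#[N:5]`

The step drawn here, read from left to right, is a retro-Diels-Alder loss of dinitrogen from a 3,6-dihydropyridazine to a diene.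

What can you read off the two sides? Two bonds break, C2-N1 and C9-N5. C2-C3 rises to a double bond, and C6-C9 rises to a double bond as well. C3-C6 drops to a single bond, and N5-N1 rises to a triple bond. The organic product keeps the ester group on C6 and the methyl group on C3, and C2 and C9 are now its methylene ends.

What would someone armed only with these structures say? The forecaster reasoned that dinitrogen would be an exceptionally stable fragment to release and that the new diene would gain conjugation. With so large a driving force, the transition state should come early. The forecaster assumed that the step would pass through one transition state with no intermediate, so that the path would run in one stage. Would the two breaking bonds keep pace? The forecaster reasoned that the ester group on C6 would weaken C9-N5 ahead of C2-N1. The methyl group on C3 should do less for its side, so C9-N5 should lead. The forecaster thought that the conjugating ester group should bring the barrier down.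

Now walk along the path with the calculation in hand; two conventions come first. Barriers are counted from the minimum at the reactant end of the path; unless something else is named they are given in electronic energy, in the gas phase, at B3LYP-D3(BJ)/def2-SVP. As for the bonds, the bond orders are of Wiberg's kind, in the IAO basis and the charges are IAO charges.

Keep your eye on the two bonds that break, C2-N1 and C9-N5, and on the energy beside them. In the calculation, 26% into the stretch of the path in which the bonds change, the electronic energy at B3LYP-D3(BJ)/def2-SVP in the gas phase stands at 10.6 kcal/mol above the minimum at the reactant end of the path; C2-N1 is 1.91 Å long (bond order 0.57), C9-N5 is 1.70 Å long (0.70).

Where does the transition state lie? The transition state comes at 30% of the stretch of the path in which the bonds change. What do you see in those two bonds at that point? 30% into the stretch of the path in which the bonds change, the electronic energy at B3LYP-D3(BJ)/def2-SVP in the gas phase stands at 10.9 kcal/mol above the minimum at the reactant end of the path; C2-N1 is 1.95 Å long (bond order 0.51), C9-N5 is 1.74 Å long (0.64).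

How high is the summit, then? The calculation gives a barrier in electronic energy above the minimum at the reactant end of the path at B3LYP-D3(BJ)/def2-SVP in the gas phase that comes to 10.9 kcal/mol. Beside it stands a barrier in electronic energy above the minimum at the reactant end of the path at ωB97M-V/def2-TZVP//B3LYP-D3(BJ)/def2-SVP in the gas phase that comes to 14.1 kcal/mol. On the height, the blind forecast of 25.0 kcal/mol for the barrier in electronic energy above the minimum at the reactant end of the path at B3LYP-D3(BJ)/def2-SVP in the gas phase was 14.1 kcal/mol too high.

The blind forecast that the transition state would be early holds: judged by how far the bond changes have come, the transition state is early.

Do the two bonds change together or one after the other? Take each bond on its own and ask where along the path its change reaches the middle. For the two bonds that break, C2-N1 is half changed at 32% of the stretch of the path in which the bonds change, and C9-N5 is half changed at 40% of that stretch. Concerning the sequence, the blind forecast that C9-N5 would change before C2-N1 along the path has the numbers leaning against it: they put C2-N1 ahead, though not by enough on every measure for a firm call.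

Past the summit, stay with the same two bonds and look at the energy once more. Next, 49% into the stretch of the path in which the bonds change, the electronic energy at B3LYP-D3(BJ)/def2-SVP in the gas phase stands at 5.3 kcal/mol above the minimum at the reactant end of the path; C2-N1 is 2.13 Å long (bond order 0.26), C9-N5 is 1.96 Å long (0.34).

The point at 49% of that stretch is not the path's end: its energy stands 33.5 kcal/mol above the minimum at the product end of the path. The calculation gives a reaction energy in electronic energy between the minima at the two ends of the path at B3LYP-D3(BJ)/def2-SVP in the gas phase that comes to -28.2 kcal/mol.

How many stages does the path have? The blind forecast that the path would run in one stage holds: the path runs in one stage. B3LYP-D3(BJ)/def2-SVP puts this step's reaction energy too high: on the same geometries ωB97M-V/def2-TZVP gives -34.0 kcal/mol.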